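`C=[C:7]=[N:2][C:9](O)=[C:6](C)C`

C7 carries a terminal methylene group, C9 a hydroxyl group and C6 two methyl groups in the reaction `C=[C:7]=[N:2][C:9](O)=[C:6](C)C>>C=[C:7]1[N:2]=[C:9](O)[C:6]1(C)C`. A carbon-carbon bond forms, a carbon-nitrogen single bond becomes a double bond, a carbon-carbon double bond becomes a single bond and a carbon-nitrogen double bond becomes a single bond: this pattern the step shares with the other members of its class, steps that start from one molecule, all from a public data set, all recomputed at one level. The sorting looks at the changing bonds and at which of them share an atom, at nothing beyond in the molecule; the members hold up to 10 non-hydrogen atoms. The reactant is an open chain with no ring. C7 stands between the methylene carbon and N2, with a double bond to each of them and no further substituent. N2 carries no hydrogen and has a single bond to C9. C9 holds the hydroxyl group and a double bond to C6, so this part of the chain is an enol. C6 carries no hydrogen either. The chain C7, N2, C9, C6 has four atoms, and C6 and C7 are its ends, so a bond between them closes a ring. C6-C7 forms. C9-C6 drops to a single bond. C9-N2 rises to a double bond. N2-C7 drops to a single bond. The reacting atoms form a ring of four atoms at the saddle point. The product is a four-membered ring with one nitrogen atom: C6 now bears four carbon neighbours, C9 bears the hydroxyl group beside its double bond to N2, and the only double bond at C7 is the exocyclic one to the methylene carbon. B3LYP-D3(BJ)/def2-SVP, gas phase, for energies, geometries and harmonic frequencies alike; in this class one molecule passes through the saddle point, and both barriers count from the minimum at the reactant end of the path. The energy that vibrations keep at absolute zero, the zero-point energy, differs between starting point and saddle point: that difference is added to the electronic barrier. -0.1 kcal/mol: that is the correction of this step, whose barrier is 33.0 kcal/mol in electronic energy and 32.9 kcal/mol with zero-point energy. In the 190 steps counted for this class the median correction is -0.9 kcal/mol, four in five from -1.7 kcal/mol to -0.4 kcal/mol; this step's correction lies over that range. A margin of 0.8 kcal/mol around the electronic barrier less 0.9 kcal/mol took in at least four in five of these steps: keep it for a further step. On this step the rule predicts 32.1 kcal/mol, the calculation finds 32.9 kcal/mol, 0.8 kcal/mol away, inside the margin; the margin is the greater distance from the median to an end of the range, so a step past the end nearer the median may still fall inside it.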